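Three groups sit on the reacting atoms in `COc1cccc([C:3]2=[CH:9][C:5](=O)[C@H:8]2OC)c1>>COc1cccc(/[C:3]([CH:9]=[C:5]=O)=[CH:8]/OC)c1`: an aryl ring on C3, a ketone oxygen on C5 and a methoxy group on C8. The step drawn here, read from left to right, is an electrocyclic ring opening of a cyclobutenone to a vinylketene.

The starting material is a four-membered carbon ring with one ring double bond and one ring ketone. The ring runs from C3 to C9, on to C5, on to C8 and back to C3. C3 is an alkene carbon, and besides its two ring bonds it carries the aryl ring, a benzene ring with a second methoxy group meta to the point of attachment. C9, the other alkene carbon, carries one hydrogen and is joined to the carbonyl carbon C5. C5 carries the ketone oxygen and no hydrogen. C8 is the saturated ring carbon, a stereocentre as drawn, with one hydrogen and the methoxy group, and it is bonded to both C5 and C3.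

The single bond C5-C8 breaks, and the ring opens to a chain. C5-C9 rises to a double bond. C3-C8 rises to a double bond. C9-C3 drops to a single bond. No bond of the aryl ring changes, and every hydrogen stays on its carbon.

In the product, C5 is the central carbon of the ketene unit, with double bonds to oxygen and to C9. C8 is now an alkene carbon bearing its hydrogen and methoxy group, and C3 bears the aryl ring and C9. The drawing places the methoxy group and C9 on the same side of the new alkene.

Barriers from the reactant at its lowest located minimum, in electronic energy, in the gas phase, on geometries optimised at B3LYP-D3(BJ)/def2-SVP. From B3LYP-D3(BJ)/def2-SVP to ωB97M-V/def2-TZVP this step's barrier goes from 33.7 kcal/mol to 37.7 kcal/mol: by +4.0 kcal/mol. For that change the class's median is +3.4 kcal/mol over 578 steps computed alike; eight of ten lie between +2.4 kcal/mol and +4.4 kcal/mol; this step lies inside that span. For a next step of this class computed alike: add the class's median to the barrier at B3LYP-D3(BJ)/def2-SVP and allow for 1.0 kcal/mol: so near the sum came to the barrier at ωB97M-V/def2-TZVP in eight of ten or more of these steps. Tried on this step: 37.1 kcal/mol expected, 37.7 kcal/mol found at ωB97M-V/def2-TZVP: off by 0.6 kcal/mol, inside the allowance.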